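Two adjacent carbons, each bearing a methoxy group, carry the change in `C[O:6][C@@H:3](O)[C@@H:8](N)[O:5]C>>C[O:6][C@@H:8](N)[C@@H:3](O)[O:5]C`. Two carbon-oxygen bonds form and two carbon-oxygen bonds break: this step and the other members of its class, steps that start from one molecule, taken from two public data sets and computed anew, share this pattern of bonds. In the steps of one class the same bonds change and the same ones share an atom; the members have at most 9 non-hydrogen atoms. The reactant `C[O:6][C@@H:3](O)[C@@H:8](N)[O:5]C` is a neutral open chain of eight non-hydrogen atoms, four carbons, three oxygens and one nitrogen, with single bonds only. C3 bears a hydroxyl group, a hydrogen and the methoxy oxygen O6. C8, bonded to C3, bears an amino group, a hydrogen and the methoxy oxygen O5. Both C3 and C8 are drawn as stereocentres, with four different groups each. C3-O6 breaks and C8-O5 breaks, which takes each methoxy group off the carbon that holds it in the reactant. C3-O5 forms and C8-O6 forms, which places each methoxy group on the neighbouring carbon. At the saddle point the reacting atoms C3, O5, C8 and O6 form a ring of four atoms. The product `C[O:6][C@@H:8](N)[C@@H:3](O)[O:5]C` holds the new bonds C3-O5 and C8-O6: C3 now bears the hydroxyl group, a hydrogen and the methoxy oxygen O5, and C8 the amino group, a hydrogen and the methoxy oxygen O6. The geometries come from B3LYP-D3(BJ)/def2-SVP; the barriers, electronic energies in the gas phase, count from the minimum at the reactant end of the path. This step's barrier reads 80.3 kcal/mol at M06-2X/def2-TZVP and 75.7 kcal/mol at ωB97M-V/def2-TZVP, a move by -4.6 kcal/mol. Over 127 steps of the class, computed alike, that change has a median of -5.4 kcal/mol; its middle eight tenths run from -6.3 kcal/mol to -3.8 kcal/mol: this step lies inside that span. The barrier at ωB97M-V/def2-TZVP of a next step computed alike is estimated by its barrier at M06-2X/def2-TZVP with the class's median added, give or take 1.6 kcal/mol: the sum lay that near in eight of ten or more of the steps counted. With nothing added this step's barriers at M06-2X/def2-TZVP and at ωB97M-V/def2-TZVP lie 4.6 kcal/mol apart; once the median is added the distance is 0.8 kcal/mol (the sum: 74.9 kcal/mol): within the allowance. The 127 steps counted include this step.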